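Start with what is drawn. The dipole `N#C[C:5]#[N+:6][O-:2]` carries a cyano group on C5, which is triply bonded to N6, and N6 bears the formal positive charge next to the negatively charged O2. The alkene `[CH2:8]=[CH:7]SC` has a methylthio group on C7, while C8 is a plain methylene end. In the product `CS[C@@H:7]1[CH2:8][C:5](C#N)=[N:6][O:2]1` these atoms sit in a five-membered ring. C5-C8 forms and O2-C7 forms, C5-N6 drops to a double bond, and C8-C7 drops to a single bond.

How high a climb would one expect from that alone? The forecaster reasoned that the cyano group should pull the empty orbital of the dipole down and that the methylthio group should push the filled orbital of the alkene up. It reasoned that this pairing should make the barrier lower than for a pair without such groups. The forecaster thought the dipole would need only a small distortion to reach the saddle point. The forecaster judged that a dipole with a cyano group would be a poorer giver of electrons, so that only one orbital interaction would carry the reaction. For the reaction energy the forecaster argued that two pi bonds would be traded for two sigma bonds in a ring expected to be almost unstrained, which should release a great deal of energy.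

A convention comes before any energy: unless something else is named, an energy here is an electronic energy at ωB97M-V/def2-TZVP on geometries from B3LYP-D3(BJ)/def2-SVP in the gas phase, and a barrier is counted from the separated molecules. For this saddle point the calculation gives a barrier in electronic energy above the separated molecules at ωB97M-V/def2-TZVP//B3LYP-D3(BJ)/def2-SVP in the gas phase that comes to 9.3 kcal/mol. The blind forecast of 11.0 kcal/mol for the barrier in electronic energy above the separated molecules at ωB97M-V/def2-TZVP//B3LYP-D3(BJ)/def2-SVP in the gas phase came out 1.7 kcal/mol too high, which counts as a hit. On the energy of the whole step, the blind forecast of -52.0 kcal/mol for the reaction energy in electronic energy between the separate, relaxed molecules of the two sides at ωB97M-V/def2-TZVP//B3LYP-D3(BJ)/def2-SVP in the gas phase came out 1.9 kcal/mol too high, which counts as a hit.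

That barrier has a second possible starting point. The two partners form a complex ahead of the saddle point, and counting from there one finds a barrier in electronic energy above the complex of the two partners at ωB97M-V/def2-TZVP//B3LYP-D3(BJ)/def2-SVP in the gas phase that comes to 14.1 kcal/mol. At the level of the geometries themselves, counted from the complex of the two partners the barrier in electronic energy at B3LYP-D3(BJ)/def2-SVP in the gas phase is 6.4 kcal/mol higher than counted from the separated molecules. One caution: in a basis of this size each partner borrows the other's basis functions once the two are close, which lowers the complex and the transition state by a few kcal/mol against the separated molecules (basis-set superposition).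

Next, the method. The structures stay as they are and only the energy is evaluated anew: with the saddle point and the minima on both sides kept as optimised at B3LYP-D3(BJ)/def2-SVP, the barrier in electronic energy above the separated molecules in the gas phase comes to 5.0 kcal/mol at B3LYP-D3(BJ)/def2-SVP, 8.9 kcal/mol at B3LYP/6-31G(d), 9.3 kcal/mol at M06-2X/6-311+G(d,p), 9.3 kcal/mol at ωB97X-D/6-311+G(d,p) and 9.3 kcal/mol at ωB97M-V/def2-TZVP.

Solvent models come at the end. For acetonitrile, going from the gas phase to the SMD (solvation model based on density) continuum model of acetonitrile at B3LYP-D3(BJ)/def2-SVP, in electronic energy, moves the barrier, counted from the separated molecules, by 0.6 kcal/mol, which counts as about the same. For toluene, going from the gas phase to the SMD (solvation model based on density) continuum model of toluene at B3LYP-D3(BJ)/def2-SVP, in electronic energy, moves the barrier, counted from the separated molecules, by 0.7 kcal/mol, which counts as about the same.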